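Start with the bonds that have to be made and broken, and read them off the reaction as drawn: `FC(F)(F)c1ccc([N+:2](=[CH2:10])[CH-:8]/[CH:6]=[CH:3]\[CH3:7])cc1>>FC(F)(F)c1ccc([N:2]([CH3:10])/[CH:8]=[CH:6]\[CH:3]=[CH2:7])cc1`. H7-C10 forms and H7-C7 breaks. What are those atoms? C7 is the methyl carbon at the end of the chain, bonded to C3, and C10 is the methylene carbon on N2, which carries the formal positive charge in the reactant. Between them runs the chain through C3, C6 and C8, with the formal negative charge on C8. What else changes in the drawing? C7-C3 rises to a double bond and C6-C8 rises to a double bond, while C3-C6 drops to a single bond and N2-C10 drops to a single bond. The aryl ring on N2 carries a trifluoromethyl group.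

The step drawn here, read from left to right, is a [1,6] shift of hydrogen from a methyl group, cis to the dipole on the far carbon of the vinyl group, to the methylene end of a vinyl azomethine ylide, giving an N-methyl-1-aminodiene.

The saddle point and the minima on both sides were optimised at B3LYP-D3(BJ)/def2-SVP; every other level here is a single point on those geometries. So what is open? How high is the barrier that H7 has to cross on its way from C7 to C10? What reaction energy comes with the step? And how far do those two numbers differ from level to level?

Begin at the level of the geometries. Unless the sentence names something else, read every energy as electronic energy at B3LYP-D3(BJ)/def2-SVP in the gas phase and every barrier as measured from the reactant at its lowest located minimum. The calculation gives a barrier of 3.3 kcal/mol at B3LYP-D3(BJ)/def2-SVP in the gas phase, in electronic energy, above the reactant at its lowest located minimum. For the whole step from reactant to product, it gives a reaction energy of -28.3 kcal/mol at B3LYP-D3(BJ)/def2-SVP in the gas phase, in electronic energy, between the reactant and the product, each at its lowest located minimum.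

Now the single points, one level after another. What does PBE0-D3(BJ)/def2-SVP give? Here H7 faces a barrier of 1.7 kcal/mol at PBE0-D3(BJ)/def2-SVP//B3LYP-D3(BJ)/def2-SVP in the gas phase, in electronic energy, above the reactant at its lowest located minimum. The step as a whole shows a reaction energy of -28.8 kcal/mol at PBE0-D3(BJ)/def2-SVP//B3LYP-D3(BJ)/def2-SVP in the gas phase, in electronic energy, between the reactant and the product, each at its lowest located minimum. From B3LYP-D3(BJ)/def2-SVP to PBE0-D3(BJ)/def2-SVP//B3LYP-D3(BJ)/def2-SVP the barrier, counted from the reactant at its lowest located minimum, falls by 1.6 kcal/mol; both barriers are in electronic energy in the gas phase.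

And ωB97X-D/def2-SVP? This single point puts before H7 a barrier of 2.7 kcal/mol at ωB97X-D/def2-SVP//B3LYP-D3(BJ)/def2-SVP in the gas phase, in electronic energy, above the reactant at its lowest located minimum. The whole step carries a reaction energy of -32.1 kcal/mol at ωB97X-D/def2-SVP//B3LYP-D3(BJ)/def2-SVP in the gas phase, in electronic energy, between the reactant and the product, each at its lowest located minimum. From B3LYP-D3(BJ)/def2-SVP to ωB97X-D/def2-SVP//B3LYP-D3(BJ)/def2-SVP the barrier, counted from the reactant at its lowest located minimum, moves by 0.6 kcal/mol: the two values count as about the same; both barriers are in electronic energy in the gas phase.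

Keep that functional and change the basis set: what do you find at ωB97X-D/6-311+G(d,p)? The hydrogen now has a barrier of 4.0 kcal/mol at ωB97X-D/6-311+G(d,p)//B3LYP-D3(BJ)/def2-SVP in the gas phase, in electronic energy, above the reactant at its lowest located minimum to cross. Reactant and product stand apart by a reaction energy of -32.2 kcal/mol at ωB97X-D/6-311+G(d,p)//B3LYP-D3(BJ)/def2-SVP in the gas phase, in electronic energy, between the reactant and the product, each at its lowest located minimum. From B3LYP-D3(BJ)/def2-SVP to ωB97X-D/6-311+G(d,p)//B3LYP-D3(BJ)/def2-SVP the barrier, counted from the reactant at its lowest located minimum, moves by 0.7 kcal/mol: the two values count as about the same; both barriers are in electronic energy in the gas phase.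

One level remains, M06-2X/def2-TZVP. On the same structures H7 meets a barrier of 5.5 kcal/mol at M06-2X/def2-TZVP//B3LYP-D3(BJ)/def2-SVP in the gas phase, in electronic energy, above the reactant at its lowest located minimum. The step ends with a reaction energy of -31.5 kcal/mol at M06-2X/def2-TZVP//B3LYP-D3(BJ)/def2-SVP in the gas phase, in electronic energy, between the reactant and the product, each at its lowest located minimum. From B3LYP-D3(BJ)/def2-SVP to M06-2X/def2-TZVP//B3LYP-D3(BJ)/def2-SVP the barrier, counted from the reactant at its lowest located minimum, rises by 2.2 kcal/mol; both barriers are in electronic energy in the gas phase.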